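We have two bonds to account for in `CC(C)C[N+:6]([B-:1](F)(F)[CH2:4][CH:3]=[CH2:7])=[CH2:2]>>CC(C)C[N:6]([B:1](F)F)[CH2:2][CH2:7][CH:3]=[CH2:4]`: C7-C2 has to form and C4-B1 has to break. Let us read the left side of the board slowly. B1 carries two fluorines, N6 and the allyl chain through C4, and it bears a formal negative charge. N6 bears the formal positive charge, holds the branched alkyl group and is doubly bonded to C2, the methylene end of the imine. The other end of the allyl chain is C7, doubly bonded to C3. On the right side, C2 is joined to C7, N6 and B1 are both uncharged, and B1 keeps its two fluorines. C3-C4 rises to a double bond, C7-C3 drops to a single bond, and N6-C2 drops to a single bond, in the same step. The step drawn here, read from left to right, is a transfer of the allyl group from boron to the imine carbon within the adduct of an allylborane with an imine, over a ring of six, giving an aminoborane.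

At the saddle point, B1, N6, C2, C7, C3 and C4 lie in a ring of six atoms, a chair. That saddle point and the minima on both sides are optimised at B3LYP-D3(BJ)/def2-SVP, and every other level we write down is a single point on those geometries. Our questions are these. How high is the saddle point? What do the other levels give for that barrier? What do they give for the reaction energy? And how far does each one stand from the geometry's own level? The level is B3LYP-D3(BJ)/def2-SVP in the gas phase, the energies are given in electronic energy and a barrier is counted from the reactant at its lowest located minimum, unless something else is named.

For the climb to the saddle point, the calculation finds a barrier of 5.7 kcal/mol in electronic energy above the reactant at its lowest located minimum at B3LYP-D3(BJ)/def2-SVP in the gas phase. The first single point on those geometries yields a barrier of 6.9 kcal/mol in electronic energy above the reactant at its lowest located minimum at B3LYP/def2-SVP//B3LYP-D3(BJ)/def2-SVP in the gas phase. The second single point yields a barrier of 8.0 kcal/mol in electronic energy above the reactant at its lowest located minimum at M06-2X/6-311+G(d,p)//B3LYP-D3(BJ)/def2-SVP in the gas phase.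

Now we turn to the two ends of the step, the adduct and the aminoborane. On the board we write a -22.4 kcal/mol reaction energy in electronic energy between the reactant and the product, each at its lowest located minimum at B3LYP-D3(BJ)/def2-SVP in the gas phase. Beside it go a -23.1 kcal/mol reaction energy in electronic energy between the reactant and the product, each at its lowest located minimum at B3LYP/def2-SVP//B3LYP-D3(BJ)/def2-SVP in the gas phase and a -22.5 kcal/mol reaction energy in electronic energy between the reactant and the product, each at its lowest located minimum at M06-2X/6-311+G(d,p)//B3LYP-D3(BJ)/def2-SVP in the gas phase.

Back to the barrier, taking the levels in the same order, and we start with the dispersion term. At B3LYP-D3(BJ)/def2-SVP, in electronic energy, the D3(BJ) dispersion term lowers the barrier, counted from the reactant at its lowest located minimum, by 1.2 kcal/mol. Our last entry on the board is the other level. Set against B3LYP-D3(BJ)/def2-SVP, M06-2X/6-311+G(d,p)//B3LYP-D3(BJ)/def2-SVP raises the barrier, counted from the reactant at its lowest located minimum, by 2.3 kcal/mol; both barriers are in electronic energy in the gas phase.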